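`C[C@:5]12[C@@H](C3CC3)[C@H]([N+](=O)[O-])[C@H:4]([CH:6]=[N:1]1)[N:9]=[N:2]2`

C5 carries a methyl group and is bonded to N1, to N2 and to the carbon that bears the cyclopropyl group. C4 carries a hydrogen and is bonded to C6, to N9 and to the carbon that bears the nitro group. Those two substituted carbons are bonded to each other. N9 and N2 form a double-bonded bridge between C4 and C5. C6 and N1 share the other double bond. Now the step as drawn: `C[C@:5]12[C@@H](C3CC3)[C@H]([N+](=O)[O-])[C@H:4]([CH:6]=[N:1]1)[N:9]=[N:2]2>>C[C:5]1=[N:1][CH:6]=[CH:4][C@@H]([N+](=O)[O-])[C@@H]1C1CC1.[N:9]#[N:2]`. As drawn, from left to right, this step is a retro-Diels-Alder loss of dinitrogen from the bicyclic adduct of an azine and an alkene.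

I read the changes off the drawing. C5-N2 breaks. N9-C4 breaks. C5-N1 rises to a double bond. C6-N1 drops to a single bond. C4-C6 rises to a double bond. N2-N9 leaves as the triple bond of dinitrogen. The ring of the organic product has six atoms, and both substituted carbons stay in it.

What should this cost, and what should it pay? The forecaster reasoned that dinitrogen would be a very stable fragment to expel. The forecaster reasoned that N9 and N2 would already hold a double bond. It concluded that both points should ease the barrier. The forecaster thought that the very strong triple bond would be the main driving force. It reasoned that conjugation between the new carbon-nitrogen and carbon-carbon double bonds would add to it. It expected the reaction to be strongly exothermic.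

Now I want numbers. Energies are given in electronic energy at ωB97M-V/def2-TZVP//B3LYP-D3(BJ)/def2-SVP in the gas phase, unless something else is named, and a barrier is counted from the reactant at its lowest located minimum. I begin with the bare electronic energy, and the calculation gives a barrier in electronic energy above the reactant at its lowest located minimum at ωB97M-V/def2-TZVP//B3LYP-D3(BJ)/def2-SVP in the gas phase that comes to 9.5 kcal/mol. The blind forecast of 21.0 kcal/mol for the barrier in electronic energy above the reactant at its lowest located minimum at ωB97M-V/def2-TZVP//B3LYP-D3(BJ)/def2-SVP in the gas phase came out 11.5 kcal/mol too high.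

I move on to zero-point energy and write down a barrier in electronic energy with zero-point energy above the reactant at its lowest located minimum at ωB97M-V/def2-TZVP//B3LYP-D3(BJ)/def2-SVP in the gas phase that comes to 7.8 kcal/mol. The enthalpy of activation is the difference in enthalpy between the saddle point and the reactant, with zero-point and thermal energy counted in. Here I have a barrier in enthalpy above the reactant at its lowest located minimum at ωB97M-V/def2-TZVP//B3LYP-D3(BJ)/def2-SVP in the gas phase that comes to 8.0 kcal/mol. Free energy is the next kind, and I get a barrier in free energy (harmonic, 1 atm) above the reactant at its lowest located minimum at ωB97M-V/def2-TZVP//B3LYP-D3(BJ)/def2-SVP in the gas phase that comes to 7.4 kcal/mol. For the low modes I take a barrier in free energy (low modes after Grimme, 1 atm) above the reactant at its lowest located minimum at ωB97M-V/def2-TZVP//B3LYP-D3(BJ)/def2-SVP in the gas phase that comes to 7.5 kcal/mol. Then comes the standard state, which brings a barrier in free energy (harmonic, 1 M) above the reactant at its lowest located minimum at ωB97M-V/def2-TZVP//B3LYP-D3(BJ)/def2-SVP in the gas phase that comes to 7.4 kcal/mol. Both choices at once leave a barrier in free energy (low modes after Grimme, 1 M) above the reactant at its lowest located minimum at ωB97M-V/def2-TZVP//B3LYP-D3(BJ)/def2-SVP in the gas phase that comes to 7.5 kcal/mol.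

Now the end of the path. The step ends on a -36.9 kcal/mol reaction energy in electronic energy between the minima at the two ends of the path at ωB97M-V/def2-TZVP//B3LYP-D3(BJ)/def2-SVP in the gas phase. I also note a -35.5 kcal/mol reaction energy in electronic energy between the minima at the two ends of the path at B3LYP-D3(BJ)/def2-SVP in the gas phase. The separate molecules show a -36.6 kcal/mol reaction energy in electronic energy between the separate, relaxed molecules of the two sides at ωB97M-V/def2-TZVP//B3LYP-D3(BJ)/def2-SVP in the gas phase. The blind forecast of -42.0 kcal/mol for the reaction energy in electronic energy between the separate, relaxed molecules of the two sides at ωB97M-V/def2-TZVP//B3LYP-D3(BJ)/def2-SVP in the gas phase came out 5.4 kcal/mol too low.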